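Start with the bonds that have to be made and broken, named by their atom labels, and read them off this reaction: `FC(F)(F)[C:3]#[N+:8][O-:2].C[C:4](c1ncco1)=[O:7]>>C[C@:4]1(c2ncco2)[O:2][N:8]=[C:3](C(F)(F)F)[O:7]1`. As drawn, from left to right, this step is a 1,3-dipolar cycloaddition of a nitrile oxide to a carbonyl group.

What do you have on the left? The first molecule, `[O-:2][N+:8]#[C:3]C(F)(F)F`, is a short chain of atoms. The trifluoromethyl group stands on C3, C3 is triple-bonded to N8, and N8 is bonded to O2. N8 carries the formal positive charge and O2 the formal negative charge. The second molecule, `C[C:4](=[O:7])c1ncco1`, is a ketone with O7 as its carbonyl oxygen. Its carbonyl carbon, C4, bears a methyl group and an oxazole ring. That oxazole is a five-membered ring with one oxygen and one nitrogen, and C4 is attached to the ring carbon between those two atoms. None of the bonds in the oxazole ring changes as drawn.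

Which bonds must you make? Two. C3-O7 forms, joining the nitrile oxide carbon to the carbonyl oxygen. O2-C4 forms, joining the oxide oxygen to the carbonyl carbon. And which must you break? No bond breaks outright. The triple bond C3-N8 becomes a double bond, and O7-C4 drops to a single bond. At the saddle point, the reacting atoms form a ring of five atoms.

What is new in the product, `C[C@:4]1(c2ncco2)[O:2][N:8]=[C:3](C(F)(F)F)[O:7]1`? It has a new five-membered ring holding two oxygens and one nitrogen, and the formal charges are gone. C3 now bears O7 beside its trifluoromethyl group. C4 now bears O2 and O7 beside its methyl group and oxazole ring, and it is a stereocentre, drawn as one enantiomer.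

The geometries come from B3LYP-D3(BJ)/def2-SVP; the barriers, electronic energies in the gas phase, count from the separated molecules. 16.8 kcal/mol at B3LYP/def2-SVP, 10.9 kcal/mol at B3LYP-D3(BJ)/def2-SVP: this step's barrier moves by -5.9 kcal/mol between the two. Over 47 steps of the class, computed alike, that change has a median of -5.5 kcal/mol; its middle eight tenths run from -6.6 kcal/mol to -4.8 kcal/mol: this step lies inside that span. A next step of this class computed alike: its barrier at B3LYP/def2-SVP plus the class's median, give or take 1.1 kcal/mol, is what to expect at B3LYP-D3(BJ)/def2-SVP: it held in eight of ten or more of these steps. For this step too the sum came within the allowance: 11.3 kcal/mol, 0.4 kcal/mol from its barrier at B3LYP-D3(BJ)/def2-SVP; with nothing added the two barriers lie 5.9 kcal/mol apart; this step is itself among the 47 steps counted.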